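How high is the barrier for this amide to turn over at its central bond? We put the structure on the board and read it.

`O=C(c1ccc([O:4][CH2:6][C:5](=[O:2])[NH:3][c:1]2cncn[cH:8]2)cc1)c1ccccc1Br`

No bond forms or breaks: this is a rotation about the bond from carbon to nitrogen in an N-aryl amide. We follow C5-N3, the bond between the carbonyl carbon and the amide nitrogen. Carbon C5 holds O2 and the methylene C6; from C6 the chain runs through the ether oxygen O4 into a benzene ring, and a ketone carbonyl links that ring to a bromobenzene ring at the far end. Nitrogen N3 holds H3 and C1, and C1 belongs to a pyrimidine ring, with the ring carbon C8 beside it. A neural network potential named OrbMol v2 produced structures and energies.

The drawing leaves us several questions. Which group on N3 faces O2 before the turn, and which after it? How far does C5-N3 stretch on the way? Does N3 fold out of its plane at the top? Does H3 stay in touch with the ether oxygen? Does the pyrimidine ring sit still while all this happens?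

We take the shape in order. In the form it leaves C1 stands on the side of O2, and in the form it reaches H3 does. The torsion O2-C5-N3-H3 passes from about 175° in the form it leaves to 66° at the transition state and to about 5° in the form it reaches. The dihedral angle O2-C5-N3-C1 reads -67° in the transition structure, against about 10° in the form it leaves and about -170° in the form it reaches. At the saddle point both groups on N3 lean toward O2, one on each face of the carbonyl plane. At the transition state C5-N3 stands at 1.44 Å; it is 1.36 Å in the form it leaves and 1.37 Å in the form it reaches. The total of the bond angles around N3 moves from 359° through about 340° at the saddle to 360°. C5-C6 moves from 1.52 Å through 1.52 Å in the transition state to 1.53 Å. The contact H3···O4 moves from 2.2 Å in the form it leaves to 3.3 Å in the transition state and to 3.8 Å in the form it reaches. The group joined through N3-C1 turns as well, and the twist about N3-C1 (zero when flat) moves from about 25° through about 25° at the transition state to about 60°.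

Now we turn to the energies. Counting starts at the starting form, with gas-phase electronic energy, if nothing else is said. We read off a barrier of 19.9 kcal/mol in electronic energy. The path was followed from a single starting conformer. The end lies 4.0 kcal/mol above the start in electronic energy, and the profile gives 15.9 kcal/mol in electronic energy for the reverse step. OrbMol v2 was built to copy ωB97M-V with def2-TZVPD. With thermal terms added, the same path carries a free energy barrier of 18.9 kcal/mol at 298 K and one atmosphere (low modes treated after Grimme). In free energy at 298 K, end minus start is 3.8 kcal/mol. Only one of the two ways over the top was calculated.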